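What happens to the trimethylsilyl group in `C[Si:1](C)(C)[N:5]1C[C@H](CC#N)[C:9]1=[O:7]>>C[Si:1](C)(C)[O:7][C:9]1=[N:5]C[C@@H]1CC#N`, and how high is the barrier for that step?

Good question; let us start from the drawing, with the reactant `C[Si:1](C)(C)[N:5]1C[C@H](CC#N)[C:9]1=[O:7]`. Its core is a four-membered ring made of N5, C9, a methylene carbon and a methine carbon. N5 is the ring nitrogen, and it has three neighbours: Si1, C9 and the ring methylene. Si1 carries three methyl groups, and N5 is its fourth neighbour. C9 is the carbonyl carbon of the ring, with O7 doubly bonded to it, N5 on one side and the methine carbon on the other. That methine carbon is a stereocentre, and it bears the side chain that ends in the cyano group.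

Now read the product, `C[Si:1](C)(C)[O:7][C:9]1=[N:5]C[C@@H]1CC#N`, in the same way. Si1 still has its three methyl groups, but its fourth neighbour is now O7. O7 has two single bonds, one to Si1 and one to C9. N5 no longer bears silicon, and it is doubly bonded to C9. The ring still has four atoms, and the side chain stands on the same ring carbon. Neither structure carries a formal charge.

Put the two drawings side by side and the change is plain. The silyl group passes from nitrogen to oxygen, and these two atoms share C9 as their neighbour. The double bond at C9 passes the other way, from oxygen to nitrogen. One bond forms, one breaks, and two others change their order, while the side chain and the ring methylene stay as drawn. How high is the barrier for this exchange?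

Each number in a solvent rests on single points at the gas-phase geometries, in electronic energy at B3LYP-D3(BJ)/def2-SVP, and is set against the gas phase; the barrier is counted from the minimum at the reactant end of the path; up to 0.5 kcal/mol counts as about the same.

The calculation finds a barrier of 39.8 kcal/mol in the gas phase.

Acetonitrile raises the barrier by 1.3 kcal/mol in the conductor-like model and raises it by 0.8 kcal/mol in SMD.

Toluene raises the barrier by 0.7 kcal/mol in the conductor-like model and raises it by 0.7 kcal/mol in SMD.

Of the two solvents in the conductor-like model, acetonitrile gives the higher barrier, by 0.6 kcal/mol.

By charge is meant the IAO charge.

The labelled atoms are Si1 of the trimethylsilyl group, the ring atoms N5 and C9, and the carbonyl oxygen O7; at them Si1-O7 forms, Si1-N5 breaks, N5-C9 rises to a double bond and C9-O7 drops to a single bond.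

The labelled atoms bear about as much charge, whatever its sign, at the transition state as at the reactant end of the path.

Of every 100 steps computed alike whose labelled atoms bear about as much charge, signs aside, at the transition state, acetonitrile in the conductor-like model lowers the barrier in 47, leaves it about the same in 35 and raises it in 18: this step is one of the 18 with the higher barrier; in SMD acetonitrile raises this step's barrier.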